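`CC(=O)c1ccc([Se@@:3](=[O:6])[CH:8](C)[CH3:2])cc1`

Start with what sits at the reacting atoms: Se3 carries a doubly bonded oxygen, O6, an aryl ring with an acetyl group para to selenium, and C8, the central carbon of an isopropyl group: `CC(=O)c1ccc([Se@@:3](=[O:6])[CH:8](C)[CH3:2])cc1>>CC(=O)c1ccc([Se:3][OH:6])cc1.C[CH:8]=[CH2:2]`. The step drawn here, read from left to right, is a selenoxide syn elimination. Note to self on the left side: Se3 is drawn as a stereocentre, and no atom carries a formal charge. C8 bears one hydrogen and two methyl groups, and one of these methyl carbons is C2, with H2 among its three hydrogens. Reading along the reactant gives the chain O6, Se3, C8, C2, H2, with the atoms that bond to each other at its two ends. Two bonds break, C8-Se3 and H2-C2, and one forms, H2-O6. H2 passes from C2 to O6. C2-C8 rises to a double bond, and the isopropyl group leaves as propene. On the selenium side, the selenium-oxygen link is drawn double on the left and single on the right, and the aryl product is a selenenic acid. Every structure stays as optimised in the gas phase; a solvent model changes the energy alone; all barriers rest on electronic energies from B3LYP-D3(BJ)/def2-SVP; a barrier is counted from the reactant at its lowest located minimum. This step's barrier is 19.2 kcal/mol in a conductor-like polarizable continuum model of acetonitrile and 18.9 kcal/mol in the SMD (solvation model based on density) continuum model of acetonitrile, a shift of -0.3 kcal/mol with the change of model. Looking at all 148 counted steps of this class, the same change of model shifts the barrier by -0.4 kcal/mol in the median, and by -0.7 kcal/mol to -0.1 kcal/mol in eight of ten; this step, itself counted, lies within that span. Turning to a further step of this class, the estimate of the barrier in the SMD model of acetonitrile is the value in the conductor-like model of acetonitrile less 0.4 kcal/mol; the margin that goes with the estimate is 0.3 kcal/mol (so far does the span reach from its median); no error of a continuum model is in that margin, only the spread of the shift; more than half of the median shift is margin here (0.3 kcal/mol of 0.4 kcal/mol): the direction carries to a further step, the size much less so. For the step at hand, 19.2 kcal/mol less 0.4 kcal/mol gives 18.8 kcal/mol; the barrier computed in the SMD model of acetonitrile is 18.9 kcal/mol, and that leaves 0.1 kcal/mol, inside the margin; without the 0.4 kcal/mol of the rule the gap is 0.3 kcal/mol. On the same geometries the more reliable ωB97M-V/def2-TZVP puts this step's gas-phase barrier 8.4 kcal/mol higher than B3LYP-D3(BJ)/def2-SVP does.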